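`[CH:3]#[N+:7][S-:5].C[C:4](C)=[CH:1]c1ccc(Cl)cc1`

Both reactions use the same three-atom partner, `[CH:3]#[N+:7][S-:5]`, with C3 at one end, N7 in the middle and S5 at the other end. Both alkenes share the same core: two methyl groups on C4, one hydrogen on C1, and a double bond between the two. In each reaction two bonds form, C3-C1 and S5-C4, while C1-C4 drops to a single bond and C3-N7 drops from a triple to a double bond. The product is a five-membered ring with sulfur and nitrogen side by side, drawn here for the 4-chlorophenyl member: `[CH:3]#[N+:7][S-:5].C[C:4](C)=[CH:1]c1ccc(Cl)cc1>>C[C:4]1(C)[S:5][N:7]=[CH:3][C@H:1]1c1ccc(Cl)cc1`.

The one thing changed is the aryl group on C1. In `C[C:4](C)=[CH:1]c1ccc(Cl)cc1` it is 4-chlorophenyl, with a single chlorine on the ring; in `C[C:4](C)=[CH:1]c1c(F)c(F)c(F)c(F)c1F` it is pentafluorophenyl, with five fluorine atoms on the ring. That group sits directly on C1, an atom that takes on a new bond to C3, and C4, next door, takes on the new bond to S5. A chemist planning this pair has a few questions. How high is the barrier for each member? What happens around C1, where the group sits? What happens at the other new bond? Where does each reaction end?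

The barrier comes next. What follows is electronic energy at ωB97M-V/def2-TZVP on geometries from B3LYP-D3(BJ)/def2-SVP in the gas phase wherever nothing else is named, with each barrier counted from the separated molecules. On the barrier itself, going from the pentafluorophenyl member to the 4-chlorophenyl member lowers the barrier in electronic energy above the separated molecules at ωB97M-V/def2-TZVP//B3LYP-D3(BJ)/def2-SVP in the gas phase by 1.5 kcal/mol, from 11.6 kcal/mol to 10.1 kcal/mol.

Now to the transition states. By bond order is meant the Wiberg bond order in the IAO basis, by charge the IAO charge, at B3LYP-D3(BJ)/def2-SVP. Where on the path do they sit? The transition state is early in both members. Start at C1, where the group sits, and the atoms around it. The two members are about the same in the C3-C1 distance, the charge on C3, the charge on C1 and the charge on C4, all at the transition state. Next comes S5-C4, the new bond at the other end of the alkene. The pentafluorophenyl member shows an S5-C4 distance of 2.83 Å at the transition state of the pentafluorophenyl member, and the 4-chlorophenyl member shows an S5-C4 distance of 2.86 Å at the transition state of the 4-chlorophenyl member. How do the two new bonds stand against each other in the fluorinated member? At the transition state of the pentafluorophenyl member, C3-C1 and S5-C4 are about equally far along. Sulfur carries the remaining charge to look at. The charge on S5 at the transition state of the pentafluorophenyl member, 0.00 e, is more positive than that at the transition state of the 4-chlorophenyl member, -0.03 e.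

Where does each reaction end? The reaction energy in electronic energy between the separate, relaxed molecules of the two sides at ωB97M-V/def2-TZVP//B3LYP-D3(BJ)/def2-SVP in the gas phase for the pentafluorophenyl member, -49.6 kcal/mol, is higher than that for the 4-chlorophenyl member, -51.6 kcal/mol.

What do the two barriers look like with the method that produced the geometries? The barrier in electronic energy above the separated molecules at B3LYP-D3(BJ)/def2-SVP in the gas phase for the pentafluorophenyl member, 6.0 kcal/mol, and that for the 4-chlorophenyl member, 5.2 kcal/mol, are about the same.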